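In `c1ccc([NH2+:3][BH3-:5])cc1` a phenyl ring sits on N3, which also carries B5, H3 and one further hydrogen, while B5 carries H5 and two further hydrogens. The formal charges stand on these two atoms, positive on N3 and negative on B5. In `C/[CH:2]=[N:4]/C` a methyl group and a hydrogen sit on C2, and a second methyl group sits on N4. The whole step is drawn as `c1ccc([NH2+:3][BH3-:5])cc1.C/[CH:2]=[N:4]/C>>c1ccc([NH:3][BH2:5])cc1.C[CH2:2][NH:4]C`. The step drawn here, read from left to right, is a transfer of two hydrogens from an amine borane to an imine. Two bonds form, H3-N4 and H5-C2, and two break, H3-N3 and B5-H5, while C2-N4 drops to a single bond.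

The forecaster pictured both hydrogens in flight at once, so that no charged intermediate would need to form. It reasoned that the phenyl ring on N3 would ease the removal of the two hydrogens. The methyl on C2 should leave the imine an unactivated electrophile. It expected the stretching of B5-H5 to be the main cost of the climb. The barrier should sit slightly below that of an unsubstituted amine borane. For the overall energy, the forecaster reasoned that the loss of hydrogen from the amine borane would cost almost nothing and that saturating the carbon-nitrogen double bond would release energy, so the step should run clearly downhill.

Energies are given in electronic energy at ωB97M-V/def2-TZVP//B3LYP-D3(BJ)/def2-SVP in the gas phase, unless something else is named, and a barrier is counted from the separated molecules. For the saddle point, the calculation arrives at a barrier of 10.2 kcal/mol in electronic energy above the separated molecules at ωB97M-V/def2-TZVP//B3LYP-D3(BJ)/def2-SVP in the gas phase. As for the climb, the blind forecast of 22.0 kcal/mol for the barrier in electronic energy above the separated molecules at ωB97M-V/def2-TZVP//B3LYP-D3(BJ)/def2-SVP in the gas phase lies 11.8 kcal/mol over the calculated value.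

The bare electronic energy is only the first way of quoting this saddle point. The next entry is a barrier of 9.4 kcal/mol in electronic energy with zero-point energy above the separated molecules at ωB97M-V/def2-TZVP//B3LYP-D3(BJ)/def2-SVP in the gas phase. The enthalpy of activation is the enthalpy of the saddle point minus that of the separated molecules. Its value here is a barrier of 8.8 kcal/mol in enthalpy above the separated molecules at ωB97M-V/def2-TZVP//B3LYP-D3(BJ)/def2-SVP in the gas phase. Free energy then brings a barrier of 22.2 kcal/mol in free energy (harmonic, 1 atm) above the separated molecules at ωB97M-V/def2-TZVP//B3LYP-D3(BJ)/def2-SVP in the gas phase. With the low modes treated after Grimme, the same saddle point has a barrier of 22.6 kcal/mol in free energy (low modes after Grimme, 1 atm) above the separated molecules at ωB97M-V/def2-TZVP//B3LYP-D3(BJ)/def2-SVP in the gas phase. A change of standard state leads to a barrier of 20.3 kcal/mol in free energy (harmonic, 1 M) above the separated molecules at ωB97M-V/def2-TZVP//B3LYP-D3(BJ)/def2-SVP in the gas phase. The final entry of this series is a barrier of 20.7 kcal/mol in free energy (low modes after Grimme, 1 M) above the separated molecules at ωB97M-V/def2-TZVP//B3LYP-D3(BJ)/def2-SVP in the gas phase.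

A separate question is what the choice of level contributes. The barrier in electronic energy above the separated molecules in the gas phase, always with the saddle point and the minima on both sides as optimised at B3LYP-D3(BJ)/def2-SVP, comes to 2.6 kcal/mol at B3LYP-D3(BJ)/def2-SVP, 4.9 kcal/mol at B3LYP-D3(BJ)/6-31G(d), 5.2 kcal/mol at PBE0-D3(BJ)/def2-TZVP, 4.5 kcal/mol at ωB97X-D/def2-SVP and 10.2 kcal/mol at ωB97M-V/def2-TZVP. In electronic energy in the gas phase, the change from B3LYP-D3(BJ)/def2-SVP to B3LYP-D3(BJ)/6-31G(d)//B3LYP-D3(BJ)/def2-SVP raises the barrier, counted from the separated molecules, by 2.3 kcal/mol. Likewise, in electronic energy in the gas phase, the change from B3LYP-D3(BJ)/def2-SVP to PBE0-D3(BJ)/def2-TZVP//B3LYP-D3(BJ)/def2-SVP raises the barrier, counted from the separated molecules, by 2.5 kcal/mol. Again, in electronic energy in the gas phase, the change from B3LYP-D3(BJ)/def2-SVP to ωB97X-D/def2-SVP//B3LYP-D3(BJ)/def2-SVP raises the barrier, counted from the separated molecules, by 1.9 kcal/mol.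

It remains to see where the step leads. The step has a -28.9 kcal/mol reaction energy in electronic energy between the separate, relaxed molecules of the two sides at ωB97M-V/def2-TZVP//B3LYP-D3(BJ)/def2-SVP in the gas phase. The path shows a -23.1 kcal/mol reaction energy in electronic energy between the minima at the two ends of the path at ωB97M-V/def2-TZVP//B3LYP-D3(BJ)/def2-SVP in the gas phase. The geometry's own level shows a -22.0 kcal/mol reaction energy in electronic energy between the minima at the two ends of the path at B3LYP-D3(BJ)/def2-SVP in the gas phase. The blind forecast of -18.0 kcal/mol for the reaction energy in electronic energy between the separate, relaxed molecules of the two sides at ωB97M-V/def2-TZVP//B3LYP-D3(BJ)/def2-SVP in the gas phase lies 10.9 kcal/mol over the calculated value.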